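A: Here is the step as drawn: `C1COCCN1C(=O)[C@H]([C@@H]1[C@H](C[CH:7]C1)N=C(N)N)NC(C)=O.N#C[CH:9]=[CH2:3]>>O=C([C@@H](NC(C)=O)[C@H]1C[C@@H:7](C[C@@H]1N=C(N)N)[CH2:3][CH:9]C#N)N1CCOCC1`. C7 is a ring carbon of a five-membered carbocycle, carries one hydrogen and sits between two methylene groups. The ring atoms beyond those methylene groups carry the amide side chain and the guanidine group. In the partner, C3 is a bare methylene end and C9 bears the cyano group.

B: Which bonds change?

A: C7-C3 forms and C3-C9 falls to a single bond. The step is an addition of a carbon radical to an alkene bearing an acceptor group.

B: What would one expect from the structures alone?

A: The forecaster reasoned that trading a pi bond for a sigma bond should be strongly exothermic, so the transition state should be early. It expected the cyano group to stabilise the new radical on C9. It argued that the nucleophilic ring radical should pair well with the electron-poor alkene.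

B: And the groups on the ring?

A: The forecaster judged that they should not greatly raise the intrinsic barrier. It expected some noncovalent attraction between the alkene and the polar guanidine or amide groups to be partly lost at the reactive geometry, and that loss would add to the barrier. It reasoned that an early transition state should keep the forming bond long.

B: What does the saddle point look like?

A: The optimised transition state shows a C7-C3 separation of 2.32 Å at the transition state. The forecast of 2.30 Å for C7-C3 was 0.02 Å too short.

B: What about the alkene bond?

A: The carbon-carbon double bond of the partner appears with C3-C9 measuring 1.33 Å at the path's reactant end and C3-C9 measuring 1.35 Å in the transition state.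

B: And once the new bond is made?

A: The computed structure shows C7-C3 at 1.55 Å in the path's last minimum and C3-C9 measuring 1.49 Å at the path's product end.

B: How large is the barrier?

A: The scale is gas-phase electronic energy, from the two partners' complex. The origin of both geometries and energies is the neural network potential OrbMol v2. The computation shows a 5.6 kcal/mol barrier. The blind guess of 7.0 kcal/mol for the barrier ended up 1.4 kcal/mol too high. The barrier starts from one conformer and arrangement of the partners, and a lower one is not ruled out.

B: And the energy of the whole step?

A: This step has a reaction energy of -27.9 kcal/mol from the first minimum to the last. The potential imitates ωB97M-V/def2-TZVPD.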